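`c1coc(/[CH:7]=[CH:1]/[CH:5]=[CH2:8])c1.N#C/[CH:4]=[CH:6]/Cl`

At the saddle point the reacting atoms C1, C5, C8, C6, C4 and C7 form a ring of six, in the exo arrangement. The diene `c1coc(/[CH:7]=[CH:1]/[CH:5]=[CH2:8])c1` supplies C7, C1, C5 and C8, with a furyl group on C7 and a methylene end at C8. Its partner `N#C/[CH:4]=[CH:6]/Cl` supplies C4, which bears the cyano group, and C6, which bears the chlorine. Two bonds form: C8-C6 and C7-C4 are the new bonds. In the same step C8-C5, C1-C7 and C6-C4 each drop to a single bond, while C5-C1 rises to a double bond. The outcome is the cyclohexene `N#C[C@H:4]1[C@H:7](c2ccco2)[CH:1]=[CH:5][CH2:8][C@@H:6]1Cl`.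

The saddle point and the minima on both sides were optimised at B3LYP-D3(BJ)/def2-SVP, and every other level enters as a single point on those geometries. How high is the barrier at the geometry's own level? By how much does the number differ at each of the four other levels? As a convention, what follows is electronic energy at B3LYP-D3(BJ)/def2-SVP in the gas phase wherever nothing else is named, with each barrier counted from the separated molecules.

The shifts are taken one level at a time, beginning with the level that keeps the basis set. According to the calculation, going from B3LYP-D3(BJ)/def2-SVP to B3LYP/def2-SVP//B3LYP-D3(BJ)/def2-SVP, in electronic energy in the gas phase, raises the barrier, counted from the separated molecules, by 10.9 kcal/mol. With the other small basis set, going from B3LYP-D3(BJ)/def2-SVP to B3LYP-D3(BJ)/6-31G(d)//B3LYP-D3(BJ)/def2-SVP, in electronic energy in the gas phase, lowers the barrier, counted from the separated molecules, by 1.2 kcal/mol. For the next level, going from B3LYP-D3(BJ)/def2-SVP to PBE0-D3(BJ)/def2-TZVP//B3LYP-D3(BJ)/def2-SVP, in electronic energy in the gas phase, raises the barrier, counted from the separated molecules, by 1.1 kcal/mol. For the remaining one, going from B3LYP-D3(BJ)/def2-SVP to ωB97M-V/def2-TZVP//B3LYP-D3(BJ)/def2-SVP, in electronic energy in the gas phase, raises the barrier, counted from the separated molecules, by 7.4 kcal/mol.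

The barriers themselves come in the same order: with the saddle point and the minima on both sides kept as optimised at B3LYP-D3(BJ)/def2-SVP, the barrier in electronic energy above the separated molecules in the gas phase comes to 10.7 kcal/mol at B3LYP-D3(BJ)/def2-SVP, 21.6 kcal/mol at B3LYP/def2-SVP, 9.5 kcal/mol at B3LYP-D3(BJ)/6-31G(d), 11.8 kcal/mol at PBE0-D3(BJ)/def2-TZVP and 18.1 kcal/mol at ωB97M-V/def2-TZVP.

What does the step release between the separate molecules of the two sides? The geometry's own level yields a -38.1 kcal/mol reaction energy in electronic energy between the separate, relaxed molecules of the two sides at B3LYP-D3(BJ)/def2-SVP in the gas phase. The single points then provide a -26.3 kcal/mol reaction energy in electronic energy between the separate, relaxed molecules of the two sides at B3LYP/def2-SVP//B3LYP-D3(BJ)/def2-SVP in the gas phase and a -37.7 kcal/mol reaction energy in electronic energy between the separate, relaxed molecules of the two sides at B3LYP-D3(BJ)/6-31G(d)//B3LYP-D3(BJ)/def2-SVP in the gas phase. The two remaining levels return a -41.2 kcal/mol reaction energy in electronic energy between the separate, relaxed molecules of the two sides at PBE0-D3(BJ)/def2-TZVP//B3LYP-D3(BJ)/def2-SVP in the gas phase and a -42.8 kcal/mol reaction energy in electronic energy between the separate, relaxed molecules of the two sides at ωB97M-V/def2-TZVP//B3LYP-D3(BJ)/def2-SVP in the gas phase.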